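`C[Si](C)(C)[N:3]=[N+:7]=[N-:5].C/[CH:8]=[CH:2]/C>>C[Si](C)(C)[N:3]1[N:7]=[N:5][C@H:2](C)[C@H:8]1C`

`FC(F)(F)c1ccc([N:3]=[N+:7]=[N-:5])cc1.C/[CH:8]=[CH:2]/C>>C[C@H:8]1[N:3](c2ccc(C(F)(F)F)cc2)[N:7]=[N:5][C@@H:2]1C`

Taken from left to right as drawn, each of the two reactions is a 1,3-dipolar cycloaddition of an azide to an alkene.

Both reactions start from the same alkene and from an azide with a chain of three nitrogens, N3, N7 and N5. In the trimethylsilyl member and in the 4-(trifluoromethyl)phenyl member alike, the left-hand side holds two separate molecules. One is the azide, with a plus charge on N7 and a minus charge on N5. The other is the alkene, with one methyl group on C8 and one on C2, trans across their double bond. The right-hand side holds one molecule with a ring of five atoms: N3, N7, N5, C2 and C8. It carries no formal charges. Two bonds stand there that the left-hand side lacks, N3-C8 and N5-C2. C8-C2 drops to a single bond, and so does N3-N7.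

The one group that is changed sits on N3, an atom whose bonds change, on both sides of each reaction. In the trimethylsilyl member, N3 is bonded to a silicon that carries three methyl groups. In the 4-(trifluoromethyl)phenyl member, N3 is bonded to a carbon of a benzene ring, and the trifluoromethyl group stands at the ring position opposite N3.

Structures are not part of the comparison: reactants and products are those optimised at B3LYP-D3(BJ)/def2-SVP for both levels; gas phase and electronic energy are common to the four reaction energies; either member's reaction energy is a difference between the separate, relaxed molecules of the two sides: right-hand side less left-hand side; reaction energies are ranked with their signs, the more negative being the lower, and not ranked at 1.0 kcal/mol or less apart.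

At B3LYP-D3(BJ)/def2-SVP the reaction energy of the trimethylsilyl member is -22.1 kcal/mol and that of the 4-(trifluoromethyl)phenyl member -29.8 kcal/mol, so that the 4-(trifluoromethyl)phenyl member lies 7.7 kcal/mol lower.

The reaction energies at B3LYP-D3(BJ)/def2-TZVP are -15.7 kcal/mol (the trimethylsilyl member) and -23.6 kcal/mol (the 4-(trifluoromethyl)phenyl member); the two differ by 7.9 kcal/mol, with the 4-(trifluoromethyl)phenyl member the lower.

On paper, the 4-(trifluoromethyl)phenyl member's reaction forwards and the trimethylsilyl member's backwards add up to an exchange, whose energy is the 4-(trifluoromethyl)phenyl member's reaction energy less the trimethylsilyl member's.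

Between B3LYP-D3(BJ)/def2-SVP and B3LYP-D3(BJ)/def2-TZVP the shifts in reaction energy are +6.4 kcal/mol for the trimethylsilyl member, +6.2 kcal/mol for the 4-(trifluoromethyl)phenyl member; the difference was -7.7 kcal/mol and becomes -7.9 kcal/mol: a change of 0.2 kcal/mol.

In this class, where 837 pairs of 758 reactions are counted, a reaction energy shifts by 6.8 kcal/mol in the median, a difference by 0.5 kcal/mol (sizes only); eight in ten differences change by 1.0 kcal/mol at most; a lower member is named at B3LYP-D3(BJ)/def2-SVP in 574 pairs; at B3LYP-D3(BJ)/def2-TZVP that member stays lower in 490, gives way in 1, and the call is too close in 83; this pair is one of the pairs counted for the class.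

For one more pair from the class, take the difference as it stands at B3LYP-D3(BJ)/def2-SVP and use that value at B3LYP-D3(BJ)/def2-TZVP: eight pairs out of ten stay within 1.0 kcal/mol; the ranking is kept in 490 of 574 ranked pairs; single reaction energies are shifted at least twice as much, 6.8 kcal/mol against 0.5 kcal/mol in the median; the counts compare one setting with the other and give no verdict on either level.

Held against that rule, this pair's difference changes by 0.2 kcal/mol, within the rule's 1.0 kcal/mol; the ranking is the same both times: the 4-(trifluoromethyl)phenyl member lies lower at B3LYP-D3(BJ)/def2-SVP and at B3LYP-D3(BJ)/def2-TZVP.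

How often such an estimate holds was counted on some computed cases of the class; for further cases it may hold less often.

The reaction energies are better taken from ωB97M-V/def2-TZVP, which on the same geometries gives -25.4 kcal/mol for the trimethylsilyl member and -32.9 kcal/mol for the 4-(trifluoromethyl)phenyl member.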